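I start from the drawing. The reactant is `CC1(N)[N:4]=[CH:7][CH:9]=[C:3]1C`, a five-membered ring. One ring carbon is saturated and carries a methyl group and an amino group. On one side of it sits the imine nitrogen N4, on the other side the alkene carbon C3, which bears a methyl group of its own. C7 and C9 each carry a hydrogen and complete the ring.

Now the product, `CC1(N)[N:4]2[CH:7]=[CH:9][C:3]12C`. C3-N4 forms. C3 and N4 both hang on the saturated carbon, so a three-membered ring closes. N4, C7, C9 and C3 are left as a four-membered ring. C3-C9 drops to a single bond. C7-C9 rises to a double bond. C7-N4 drops to a single bond. I commit to that bookkeeping: one new bond, three shifted ones.

What would one expect from this alone? The forecaster reasoned that two small fused rings replace a conjugated ring, so the product should lie well above the reactant. It reasoned that the barrier should exceed that reaction energy. The forecaster thought that the five-membered ring would keep the ends from rotating in the sense the orbitals want, and that this would add to the cost. It reasoned that the geminal groups on the saturated carbon would help bring C3 and N4 closer only slightly. The forecaster concluded that the transition state should look like the product, so it should be late. With a single bond forming and the others adjusting along with it, the path was expected to run in one stage.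

Now I walk the path. Two conventions come with me: energies are given in electronic energy at B3LYP-D3(BJ)/def2-SVP in the gas phase, unless something else is named, and a barrier is counted from the minimum at the reactant end of the path. Also, bond orders are Wiberg bond orders in the IAO basis.

I look at the gap between C3 and N4 near the start of the stretch. In the calculation, 7% into the stretch of the path in which the bonds change, the electronic energy at B3LYP-D3(BJ)/def2-SVP in the gas phase stands at 73.4 kcal/mol above the minimum at the reactant end of the path; C3-N4 is 2.06 Å long (bond order 0.22).

Where is the top? I find that the transition state comes at 22% of the stretch of the path in which the bonds change. On its position, the blind forecast that the transition state would be late does not hold: judged by how far the bond changes have come, the transition state is central.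

How high is the top? The computed path shows a 77.0 kcal/mol barrier in electronic energy above the minimum at the reactant end of the path at B3LYP-D3(BJ)/def2-SVP in the gas phase. Beside it, the second level returns a 76.5 kcal/mol barrier in electronic energy above the minimum at the reactant end of the path at ωB97M-V/def2-TZVP//B3LYP-D3(BJ)/def2-SVP in the gas phase. As for the height, the blind forecast of 55.0 kcal/mol for the barrier in electronic energy above the minimum at the reactant end of the path at B3LYP-D3(BJ)/def2-SVP in the gas phase was 22.0 kcal/mol too low.

I move on toward the product end and look at the same contact again, now on the far side of the top. There, 78% into the stretch of the path in which the bonds change, the electronic energy at B3LYP-D3(BJ)/def2-SVP in the gas phase stands at 64.4 kcal/mol above the minimum at the reactant end of the path; C3-N4 is 1.73 Å long (bond order 0.81).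

One question is left: what is the shape of the whole path? The blind forecast that the path would run in one stage holds: along the path the bonds change in one stage.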